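`COc1ccccc1[C:7](CSc1nncn1C(C)C)=[O:2].[FeH2:5]<-1<-2(<-[C-]#[O+])<-[P:9](C)(CC[NH:4]2CC[P:6]1(C)C)C`

Look at both sides of this step and you meet the same organic frame: the methoxyphenyl ring, the sulfur link, and the triazole ring with its isopropyl group. H5a stays on Fe5 as well, and O2 stays on C7. Now see the whole step: `COc1ccccc1[C:7](CSc1nncn1C(C)C)=[O:2].[FeH2:5]<-1<-2(<-[C-]#[O+])<-[P:9](C)(CC[NH:4]2CC[P:6]1(C)C)C>>COc1ccccc1[C@@H:7](CSc1nncn1C(C)C)[O-:2].[FeH+:5]<-1<-2(<-[C-]#[O+])<-[P:6](CC[NH:4]1CC[P:9]2(C)C)(C)C`

What happens here is a hydride transfer from iron to a carbonyl carbon, which gives an ion pair. What sits on the metal? At the start Fe5 bears carbon monoxide and an amine pincer with two dimethylphosphino arms. The source of both energies and geometries is OrbMol v2 (a neural network potential). On the left, H5b and H5a both sit on Fe5, and C7 lies between the methoxyphenyl ring and the methylene group that carries sulfur. Which atoms move? In the drawing C7-H5b forms, and Fe5-H5b breaks. On the right, O2 carries the negative charge, Fe5 carries the positive one, and C7 is a stereocentre.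

The drawing leaves some questions open. Do the two partners meet before the step? The two drawn molecules form one complex at the start. What spin state applies? The complex was taken as a singlet throughout. What can you say of the shape at the outset and at the finish? Bond lengths at the start and the end are left out, as too few were checked.

Go to the top, then. How far has H5b travelled? C7-H5b is 1.74 Å at the top, and at the top Fe5-H5b is 1.63 Å. What is the carbonyl doing? O2-C7 is 1.24 Å at the top, and at the top O2···H4 stands at 1.80 Å. And the pincer nitrogen? N4-H4 is 1.03 Å at the top, and Fe5-N4 is 2.07 Å at the top. What of the other atoms on iron? At the top Fe5-H5a reads 1.55 Å, and Fe5-P6 is 2.18 Å at the top. At the top Fe5-P9 measures 2.19 Å.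

Where do H4 and H5b stand once the step is over? At the end H4 is still on N4 and holds O2, and the two ions lie together as a pair. At the end H5b still bridges to Fe5, although the drawing gives no bond.

That leaves the energies. OrbMol v2 was fitted to ωB97M-V/def2-TZVPD; a small network taught at that level on like steps corrected its electronic energies. Zero-point energy is not part of the electronic energies, while a hydrogen moves in this step. The scale is gas-phase electronic energy, from the starting form. This step carries a barrier that comes to 9.9 kcal/mol. The barrier counts from one arrangement and conformer of the partners, and a lower one is not ruled out. The end minus the start comes to -0.2 kcal/mol, and the two count as level. Only this one step of the cycle was computed.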